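Question: how high is the barrier of this step, and how does the figure change with the kind of energy and the level of theory?

In `COc1ccccc1[N@H+:7](C)[BH3-:4]`, N7 carries a methyl group, an aryl ring and the hydrogen H7, and it is bonded to B4. The aryl ring has a methoxy group on the carbon next to the one bonded to N7. B4 carries H4 and two further hydrogens. N7 has a formal positive charge and B4 a formal negative one. The partner `O=[C:5]=[O:9]` has C5 between two oxygens, and one of these is O9. The step as drawn is `COc1ccccc1[N@H+:7](C)[BH3-:4].O=[C:5]=[O:9]>>COc1ccccc1[N:7](C)[BH2:4].O=[CH:5][OH:9]`.

As drawn, from left to right, this step is a transfer of two hydrogens from an amine borane to carbon dioxide.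

H7-N7 and B4-H4 break, H7-O9 and H4-C5 form, and C5-O9 drops to a single bond.

From the structures, the hydrogen on boron should go to C5 as a hydride, and the hydrogen on nitrogen should go to O9 as a proton. The forecaster reasoned that the aryl ring would make H7 more acidic and help its delivery. It expected the same ring to make boron less hydridic, which would slow the hydride part. The forecaster concluded that the two parts would reinforce one another. It judged that bending the linear carbon dioxide would be a real cost within the barrier. For the overall energy, the forecaster reasoned that the new bonds of formic acid would be strong. It expected the dative bond and the two bonds to the departing hydrogens to count against them, mistakenly taking B4-N7 as lost when it stays in the product as a stronger covalent bond. It concluded that the step would release energy.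

For the numbers, unless something else is named, an energy here is an electronic energy at ωB97M-V/def2-TZVP on geometries from B3LYP-D3(BJ)/def2-SVP in the gas phase and a barrier is counted from the separated molecules. The calculation gives a 24.3 kcal/mol barrier at ωB97M-V/def2-TZVP//B3LYP-D3(BJ)/def2-SVP in the gas phase, in electronic energy, above the separated molecules.

The blind forecast of 25.0 kcal/mol for the barrier in electronic energy above the separated molecules at ωB97M-V/def2-TZVP//B3LYP-D3(BJ)/def2-SVP in the gas phase was 0.7 kcal/mol too high, which counts as a hit.

Zero-point energy comes next, with a 22.2 kcal/mol barrier at ωB97M-V/def2-TZVP//B3LYP-D3(BJ)/def2-SVP in the gas phase, in electronic energy with zero-point energy, above the separated molecules. The enthalpy of activation is the heat taken up at constant pressure in going from the reactants to the saddle point, with zero-point and thermal energy included. Its value here is a 21.7 kcal/mol barrier at ωB97M-V/def2-TZVP//B3LYP-D3(BJ)/def2-SVP in the gas phase, in enthalpy, above the separated molecules. The free energy then brings a 32.6 kcal/mol barrier at ωB97M-V/def2-TZVP//B3LYP-D3(BJ)/def2-SVP in the gas phase, in free energy (harmonic, 1 atm), above the separated molecules. The other standard state gives a 30.7 kcal/mol barrier at ωB97M-V/def2-TZVP//B3LYP-D3(BJ)/def2-SVP in the gas phase, in free energy (harmonic, 1 M), above the separated molecules. The treatment of low modes leads to a 33.1 kcal/mol barrier at ωB97M-V/def2-TZVP//B3LYP-D3(BJ)/def2-SVP in the gas phase, in free energy (low modes after Grimme, 1 atm), above the separated molecules. Its counterpart for the other standard state is a 31.2 kcal/mol barrier at ωB97M-V/def2-TZVP//B3LYP-D3(BJ)/def2-SVP in the gas phase, in free energy (low modes after Grimme, 1 M), above the separated molecules. At B3LYP-D3(BJ)/def2-SVP in the gas phase, free energy (low modes after Grimme, 1 M) in place of electronic energy raises the barrier, counted from the separated molecules, by 6.9 kcal/mol.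

Now the level of theory, on unchanged geometries. On the geometries optimised at B3LYP-D3(BJ)/def2-SVP, the saddle point's and those of the minima on both sides, the barrier in electronic energy above the separated molecules in the gas phase comes to 17.0 kcal/mol at B3LYP-D3(BJ)/def2-SVP, 24.2 kcal/mol at B3LYP/6-31G(d), 19.6 kcal/mol at B3LYP-D3(BJ)/6-31G(d) and 24.3 kcal/mol at ωB97M-V/def2-TZVP. Set against the geometry's own level, in electronic energy in the gas phase, the change from B3LYP-D3(BJ)/def2-SVP to B3LYP/6-31G(d)//B3LYP-D3(BJ)/def2-SVP raises the barrier, counted from the separated molecules, by 7.2 kcal/mol. Against the same reference, in electronic energy in the gas phase, the change from B3LYP-D3(BJ)/def2-SVP to B3LYP-D3(BJ)/6-31G(d)//B3LYP-D3(BJ)/def2-SVP raises the barrier, counted from the separated molecules, by 2.6 kcal/mol.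

Where does the step lead? The path shows a -0.1 kcal/mol reaction energy at B3LYP-D3(BJ)/def2-SVP in the gas phase, in electronic energy, between the minima at the two ends of the path. Its two ends also have a 1.7 kcal/mol reaction energy at ωB97M-V/def2-TZVP//B3LYP-D3(BJ)/def2-SVP in the gas phase, in electronic energy, between the minima at the two ends of the path. The step has a 1.3 kcal/mol reaction energy at ωB97M-V/def2-TZVP//B3LYP-D3(BJ)/def2-SVP in the gas phase, in electronic energy, between the separate, relaxed molecules of the two sides.

The blind forecast of -10.0 kcal/mol for the reaction energy in electronic energy between the separate, relaxed molecules of the two sides at ωB97M-V/def2-TZVP//B3LYP-D3(BJ)/def2-SVP in the gas phase was 11.3 kcal/mol too low.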